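Which bonds have to be made and broken, label by label, in `O=C1CC[N+:7](=[CH2:4])[N-:8]1.COC[C:3]#[CH:6]>>COC[C:3]1=[CH:6][CH2:4][N:7]2CCC(=O)[N:8]21`? The step drawn here, read from left to right, is a 1,3-dipolar cycloaddition of an azomethine imine to an alkyne. You make two bonds: C4-C6 forms and N8-C3 forms. And what gets broken? No bond is lost outright, yet C4-N7 drops to a single bond and C6-C3 drops to a double bond. Now look at each partner. The dipole partner, `[CH2:4]=[N+:7]1CCC(=O)[N-:8]1`, is a five-membered ring in which N7 and N8 are bonded to each other. N7 bears the formal positive charge and the exocyclic methylene carbon C4, while N8 bears the formal negative charge and is bonded to the ring's carbonyl carbon. The other partner, `[CH:6]#[C:3]COC`, is a terminal alkyne: C6 carries the hydrogen and C3 carries the methoxymethyl group. What do you get? The product `COC[C:3]1=[CH:6][CH2:4][N:7]2CCC(=O)[N:8]12` has a new five-membered ring made of C3, C6, C4, N7 and N8, and this ring shares N7 and N8 with the old one. Neither nitrogen carries a formal charge in the product. Each barrier stands above the separated molecules; the structures are the gas-phase ones throughout, and a solvent model is laid on them in single-point calculations; barriers are told in electronic energy, at B3LYP-D3(BJ)/def2-SVP. This step has a barrier of 2.7 kcal/mol in the gas phase and one of 5.5 kcal/mol in a conductor-like polarizable continuum model of toluene, and the shift is +2.8 kcal/mol. Taking the 187 counted steps of the class together, this change of medium moves the barrier by +1.7 kcal/mol in the median; +1.0 kcal/mol to +3.0 kcal/mol covers eight of ten steps; this step belongs to those counted and lies within that span. As for a further step of this class, to get the barrier in the conductor-like model of toluene, add 1.7 kcal/mol to the one in the gas phase; the margin on that is 1.3 kcal/mol, the span's greatest distance from the median; that margin is on the change of medium alone; with 1.3 kcal/mol of margin on 1.7 kcal/mol, eight cases of ten share the sign of the shift, while its size runs from +1.0 kcal/mol to +3.0 kcal/mol. Taking this step as the case, 2.7 kcal/mol plus 1.7 kcal/mol is 4.4 kcal/mol, while the conductor-like model of toluene gives 5.5 kcal/mol; the gap, 1.1 kcal/mol, lies inside the margin; the barrier in the gas phase, left as it is, lies 2.8 kcal/mol from the value computed in the conductor-like model of toluene.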